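In `C[CH2:6][OH:8]` the carbon C6 carries a methyl group, the oxygen O8 and the hydrogen H6, and O8 carries the hydrogen H8. In `C/[N:9]=[CH:5]/CC(F)(F)F` the nitrogen N9 carries a methyl group and is double bonded to C5, and C5 carries a methylene that leads to the trifluoromethyl group. The step as drawn is `C[CH2:6][OH:8].C/[N:9]=[CH:5]/CC(F)(F)F>>C[CH:6]=[O:8].C[NH:9][CH2:5]CC(F)(F)F`.

As drawn, from left to right, this step is an uncatalysed transfer of two hydrogens from an alcohol to an imine.

Which bonds are involved? H6-C5 and H8-N9 form, while H6-C6 and O8-H8 break. C6-O8 rises to a double bond, and C5-N9 drops to a single bond.

What might be expected from these structures? The trifluoromethyl group should make C5 a better acceptor for H6, but the forecaster judged the passage of H6 between two carbons to be costly for neutral partners. The forecaster expected H8-N9 to change before O8-H8, because nitrogen should be a strong proton acceptor. It reasoned that H6 would then be pushed toward C5. The transition state should be central overall, with the transfer of H8 advanced and that of H6 about midway. The path should show two stages, with the proton moving first and the hydride-like hydrogen next.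

Now to the calculation. Here the level is B3LYP-D3(BJ)/def2-SVP in the gas phase, energies are told in electronic energy and a barrier is measured from the complex of the two partners, save where something else is named. The bond orders are of Wiberg's kind, in the IAO basis and the charges are IAO charges.

Where do H6 and H8 stand near the start of the stretch? The point at 3% of the stretch of the path in which the bonds change has an electronic energy at B3LYP-D3(BJ)/def2-SVP in the gas phase of 17.0 kcal/mol above the complex of the two partners, with 1.88 Å for H6-C5 (bond order 0.06), 1.64 Å for H8-N9 (0.14), 1.10 Å for H6-C6 (0.88), 0.99 Å for O8-H8 (0.74).

Where does the transition state lie? The transition state is reached at 45% of the stretch of the path in which the bonds change.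

How high is that saddle point? The calculation gives a 38.4 kcal/mol barrier at ωB97M-V/def2-TZVP//B3LYP-D3(BJ)/def2-SVP in the gas phase, in electronic energy, above the complex of the two partners. Beside it stands a 33.1 kcal/mol barrier at B3LYP-D3(BJ)/def2-SVP in the gas phase, in electronic energy, above the complex of the two partners. The blind forecast of 36.0 kcal/mol for the barrier in electronic energy above the complex of the two partners at B3LYP-D3(BJ)/def2-SVP in the gas phase turned out 2.9 kcal/mol too high.

How do the four bonds compare at that saddle point? At the transition state, H8-N9 is further along than H6-C5, and at the transition state, O8-H8 is further along than H6-C6. O8-H8 and H8-N9 are about equally far along at the transition state, and at the transition state, H6-C6 and H6-C5 are about equally far along. The blind forecast that the transition state would be central holds: at the transition state the four forming and breaking bonds stand, on average, at 48% of their change in bond order; under 40% counts as early and over 60% as late, so it is central; the per cent of the stretch measures something else, the place on the way.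

Do the bonds change together or one after the other? The blind forecast that the path would run in two stages does not hold: along the path the bonds change in one stage.

What marks does each bond reach along the stretch? H8-N9 has made half of its change by 41% of the stretch of the path in which the bonds change, and O8-H8 has made half of its change by 41% of that stretch. At H6, H6-C5 has made half of its change by 52% of that stretch, and H6-C6 has made half of its change by 51% of that stretch. As for H8 between O8 and N9, the blind forecast that H8-N9 would change before O8-H8 along the path stays open: the calculation does not settle it.

And where do H6 and H8 stand near the close of the stretch? The point at 93% of the stretch of the path in which the bonds change has an electronic energy at B3LYP-D3(BJ)/def2-SVP in the gas phase of 9.2 kcal/mol above the complex of the two partners, with 1.12 Å for H6-C5 (bond order 0.87), 1.02 Å for H8-N9 (0.84), 1.92 Å for H6-C6 (0.05), 1.75 Å for O8-H8 (0.06).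

At 93% of that stretch the path is not yet at its end: the energy there lies 10.8 kcal/mol above the minimum at the product end of the path. The step comes out with a reaction energy of -1.6 kcal/mol at B3LYP-D3(BJ)/def2-SVP in the gas phase, in electronic energy, between the minima at the two ends of the path.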